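`CCCc1ccc[n:6][c:7]1[N:2]=[N+:4]=[N-:3]`

In the reactant an azide group sits on C7 through N2, with N4 in the middle of the chain and N3 at its end. C7 belongs to a six-membered ring and is bonded to the ring nitrogen N6, while the ring carbon on the other side of C7 carries a propyl group. As drawn, N4 bears a formal positive charge and N3 a formal negative charge. The reaction as drawn is `CCCc1ccc[n:6][c:7]1[N:2]=[N+:4]=[N-:3]>>CCCc1ccc[n:6]2[c:7]1[n:2][n:4][n:3]2`. The step drawn here, read from left to right, is an azide-tetrazole ring closure. The chain end N3 bonds to N6, so a ring closes, and N6-N3 is the new bond. The product is drawn with a five-membered ring fused to the six-membered ring, and with no formal charges.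

The saddle point and the minima on both sides were optimised at B3LYP-D3(BJ)/def2-SVP, and every other level here is a single point on those geometries. How high is the barrier at each level? How far does a change of level shift it, and what reaction energy goes with each level? Unless something else is named, an energy here is an electronic energy at B3LYP-D3(BJ)/def2-SVP in the gas phase, and a barrier is counted from the reactant at its lowest located minimum.

The single points can be taken one functional after another, starting from the smaller basis set. Going from B3LYP-D3(BJ)/def2-SVP to B3LYP/6-31G(d)//B3LYP-D3(BJ)/def2-SVP, in electronic energy in the gas phase, lowers the barrier, counted from the reactant at its lowest located minimum, by 1.8 kcal/mol (this shift includes the effect of dropping the dispersion correction). The next level keeps that basis set and replaces the functional. Going from B3LYP-D3(BJ)/def2-SVP to M06-2X/6-31G(d)//B3LYP-D3(BJ)/def2-SVP, in electronic energy in the gas phase, moves the barrier, counted from the reactant at its lowest located minimum, by 0.9 kcal/mol, which counts as about the same. That functional then comes with another basis set. Going from B3LYP-D3(BJ)/def2-SVP to M06-2X/def2-TZVP//B3LYP-D3(BJ)/def2-SVP, in electronic energy in the gas phase, raises the barrier, counted from the reactant at its lowest located minimum, by 3.3 kcal/mol. The next functional keeps this second basis set. Going from B3LYP-D3(BJ)/def2-SVP to ωB97M-V/def2-TZVP//B3LYP-D3(BJ)/def2-SVP, in electronic energy in the gas phase, moves the barrier, counted from the reactant at its lowest located minimum, by 0.1 kcal/mol, which counts as about the same. The last level has a functional and a basis set of its own. Going from B3LYP-D3(BJ)/def2-SVP to ωB97X-D/6-311+G(d,p)//B3LYP-D3(BJ)/def2-SVP, in electronic energy in the gas phase, moves the barrier, counted from the reactant at its lowest located minimum, by 0.7 kcal/mol, which counts as about the same.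

What are the barriers themselves, level by level, with the geometry's own level at the head? With the saddle point and the minima on both sides kept as optimised at B3LYP-D3(BJ)/def2-SVP, the barrier in electronic energy above the reactant at its lowest located minimum in the gas phase comes to 19.9 kcal/mol at B3LYP-D3(BJ)/def2-SVP, 18.1 kcal/mol at B3LYP/6-31G(d), 20.9 kcal/mol at M06-2X/6-31G(d), 23.2 kcal/mol at M06-2X/def2-TZVP, 19.8 kcal/mol at ωB97M-V/def2-TZVP and 20.6 kcal/mol at ωB97X-D/6-311+G(d,p).

Now the reaction energies, in the same order of levels. The geometry's own level yields a -0.4 kcal/mol reaction energy in electronic energy between the separate, relaxed molecules of the two sides at B3LYP-D3(BJ)/def2-SVP in the gas phase. The first single point yields a -3.4 kcal/mol reaction energy in electronic energy between the separate, relaxed molecules of the two sides at B3LYP/6-31G(d)//B3LYP-D3(BJ)/def2-SVP in the gas phase. Next comes a -6.6 kcal/mol reaction energy in electronic energy between the separate, relaxed molecules of the two sides at M06-2X/6-31G(d)//B3LYP-D3(BJ)/def2-SVP in the gas phase. The same functional with its other basis set gives a -3.8 kcal/mol reaction energy in electronic energy between the separate, relaxed molecules of the two sides at M06-2X/def2-TZVP//B3LYP-D3(BJ)/def2-SVP in the gas phase. Then comes a -6.2 kcal/mol reaction energy in electronic energy between the separate, relaxed molecules of the two sides at ωB97M-V/def2-TZVP//B3LYP-D3(BJ)/def2-SVP in the gas phase. The last level gives a -5.2 kcal/mol reaction energy in electronic energy between the separate, relaxed molecules of the two sides at ωB97X-D/6-311+G(d,p)//B3LYP-D3(BJ)/def2-SVP in the gas phase.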